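`C[N:2]([C:4](CC#N)=[O:8])[Si:6](C)(C)C>>C/[N:2]=[C:4](\CC#N)[O:8][Si:6](C)(C)C`

`C[N:2]([CH:4]=[O:8])[Si:6](C)(C)C>>C/[N:2]=[CH:4]/[O:8][Si:6](C)(C)C`

The two reactions drawn here belong to one class: read from left to right, each is a 1,3-shift of a silyl group from nitrogen to oxygen.

Single change between the two structures: the group on C4. The cyanomethyl member has a cyanomethyl group there, a methylene carbon bonded to C4 and carrying a cyano group; the hydrogen member has a plain hydrogen atom. Nothing else differs. Each reactant is an amide with a silylated nitrogen: N2 bears a methyl group and the trimethylsilyl silicon Si6, and it is bonded to the carbonyl carbon C4, which has a double bond to O8. So the hydrogen member starts from a formamide, the cyanomethyl member from a cyanoacetamide.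

Bond changes, the same in both: the Si6-O8 bond forms and the Si6-N2 bond breaks. N2-C4 rises to a double bond, and C4-O8 drops to a single bond. Where the varied group sits: directly on C4, the atom between N2 and O8, each of which gains or loses its bond to Si6. C4 keeps its three neighbours throughout. Both products are silyl imidates: N2 keeps its methyl group and O8 now carries the trimethylsilyl group.

No structure is optimised anew for either level: the geometries are those of B3LYP-D3(BJ)/def2-SVP; which barrier is the lower is said only for gaps over 1.0 kcal/mol; electronic energy and the gas phase hold for every barrier here; a barrier means, for both members, the height above the reactant at its lowest located minimum.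

At B3LYP-D3(BJ)/def2-SVP the calculation gives 19.9 kcal/mol for the cyanomethyl member and 21.4 kcal/mol for the hydrogen member, a gap of 1.5 kcal/mol with the cyanomethyl member as the lower.

At ωB97M-V/def2-TZVP one finds a barrier of 18.1 kcal/mol for the cyanomethyl member and of 18.8 kcal/mol for the hydrogen member, a gap of 0.7 kcal/mol: too close to call.

From B3LYP-D3(BJ)/def2-SVP to ωB97M-V/def2-TZVP the cyanomethyl member's barrier moves by -1.8 kcal/mol and the hydrogen member's by -2.6 kcal/mol; the hydrogen member's barrier less the cyanomethyl member's makes a gap of +1.5 kcal/mol before the change and of +0.7 kcal/mol after, a move of 0.8 kcal/mol.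

With 244 pairs of 171 reactions of this class counted, by size, the median move is 2.1 kcal/mol for a barrier and 0.4 kcal/mol for a gap, and eight gaps of ten move by 0.8 kcal/mol or less; where the gap is called at B3LYP-D3(BJ)/def2-SVP, in 162 pairs, the order holds at ωB97M-V/def2-TZVP in 134, turns in none and is too close to call in 28; the count holds this pair too.

Should a further pair of this class come up, the gap at ωB97M-V/def2-TZVP is estimated as the gap at B3LYP-D3(BJ)/def2-SVP, plus or minus 0.8 kcal/mol in eight cases of ten; a single barrier is another matter: its median move, 2.1 kcal/mol, is at least twice the gap's, 0.4 kcal/mol; what is counted is how the change of level carries through a pair, not the error of either level.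

With 0.8 kcal/mol, the move of this pair's gap lies within the 0.8 kcal/mol that eight of ten keep; the cyanomethyl member has the lower barrier at B3LYP-D3(BJ)/def2-SVP; at ωB97M-V/def2-TZVP the two are too close to call.

How often such an estimate holds was counted on some computed cases of the class; for further cases it may hold less often.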